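`CC(C)/[C:9](C)=[S+:6]/[O-:5].C[C:4]#[C:8]Br`

Read from the left, C9 carries a methyl group and an isopropyl group and is doubly bonded to S6, which bears O5; the other molecule has a triple bond between C4, which carries a methyl group, and C8, which carries bromine: `CC(C)/[C:9](C)=[S+:6]/[O-:5].C[C:4]#[C:8]Br>>CC(C)[C@:9]1(C)[S:6][O:5][C:4](C)=[C:8]1Br`.

As drawn, from left to right, this step is a 1,3-dipolar cycloaddition of a sulfine (a thiocarbonyl oxide) to an alkyne.

The new bonds are C9-C8 and O5-C4, C9-S6 drops to a single bond, and C4-C8 drops to a double bond. The product ring holds five atoms: C9, S6, O5, C4 and C8.

The forecaster reasoned that both partners were weakly activated. It thought that the branched isopropyl group on C9 would hinder the approach to C8. It judged that the alkyne lacked a conjugating acceptor. It reasoned that the sulfine was a stabilized dipole slow to react. The forecaster concluded that the barrier would stand above those of activated partners. For the energy of the whole step, the forecaster reasoned that two pi bonds would be traded for two sigma bonds. It expected the loss of the sulfine's charge separation to help as well. It thought that the weak sulfur-oxygen single bond would count against the product. It expected a clearly downhill step.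

How high, then, is the saddle point? For what follows, unless something else is named, an energy here is an electronic energy at ωB97M-V/def2-TZVP on geometries from B3LYP-D3(BJ)/def2-SVP in the gas phase, and a barrier is counted from the separated molecules. The calculation gives a barrier in electronic energy above the separated molecules at ωB97M-V/def2-TZVP//B3LYP-D3(BJ)/def2-SVP in the gas phase that comes to 23.0 kcal/mol. The blind forecast of 23.0 kcal/mol for the barrier in electronic energy above the separated molecules at ωB97M-V/def2-TZVP//B3LYP-D3(BJ)/def2-SVP in the gas phase came out exactly right, which counts as a hit.

That figure is one of several for the same saddle point. Next comes a barrier in electronic energy with zero-point energy above the separated molecules at ωB97M-V/def2-TZVP//B3LYP-D3(BJ)/def2-SVP in the gas phase that comes to 24.1 kcal/mol. Beside it stands a barrier in enthalpy above the separated molecules at ωB97M-V/def2-TZVP//B3LYP-D3(BJ)/def2-SVP in the gas phase that comes to 23.4 kcal/mol. The step to free energy brings a barrier in free energy (harmonic, 1 atm) above the separated molecules at ωB97M-V/def2-TZVP//B3LYP-D3(BJ)/def2-SVP in the gas phase that comes to 37.2 kcal/mol. The treatment of low modes enters with a barrier in free energy (low modes after Grimme, 1 atm) above the separated molecules at ωB97M-V/def2-TZVP//B3LYP-D3(BJ)/def2-SVP in the gas phase that comes to 37.4 kcal/mol.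

For dissolved molecules the standard state of a free energy is a fixed molar concentration, where a gas is referred to a fixed pressure. On that footing the calculation has a barrier in free energy (harmonic, 1 M) above the separated molecules at ωB97M-V/def2-TZVP//B3LYP-D3(BJ)/def2-SVP in the gas phase that comes to 35.3 kcal/mol and a barrier in free energy (low modes after Grimme, 1 M) above the separated molecules at ωB97M-V/def2-TZVP//B3LYP-D3(BJ)/def2-SVP in the gas phase that comes to 35.5 kcal/mol.

So far the count has started from the separated molecules. The other starting point is the complex of the two partners, and the climb from there is a barrier in electronic energy above the complex of the two partners at ωB97M-V/def2-TZVP//B3LYP-D3(BJ)/def2-SVP in the gas phase that comes to 28.0 kcal/mol. Counted from the complex of the two partners the barrier in electronic energy at B3LYP-D3(BJ)/def2-SVP in the gas phase is 8.4 kcal/mol higher than counted from the separated molecules. Keep basis-set superposition in mind: with a double-zeta basis, partners that sit close use each other's basis functions, so the complex and the saddle point both come out a few kcal/mol too low relative to the separated molecules. This second zero also serves for a barrier in electronic energy with zero-point energy above the complex of the two partners at ωB97M-V/def2-TZVP//B3LYP-D3(BJ)/def2-SVP in the gas phase that comes to 28.4 kcal/mol and a barrier in enthalpy above the complex of the two partners at ωB97M-V/def2-TZVP//B3LYP-D3(BJ)/def2-SVP in the gas phase that comes to 27.2 kcal/mol. Its free-energy counterparts are a barrier in free energy (harmonic, 1 atm) above the complex of the two partners at ωB97M-V/def2-TZVP//B3LYP-D3(BJ)/def2-SVP in the gas phase that comes to 33.1 kcal/mol and a barrier in free energy (harmonic, 1 M) above the complex of the two partners at ωB97M-V/def2-TZVP//B3LYP-D3(BJ)/def2-SVP in the gas phase that comes to 33.1 kcal/mol. With the low modes treated apart, the complex yields a barrier in free energy (low modes after Grimme, 1 atm) above the complex of the two partners at ωB97M-V/def2-TZVP//B3LYP-D3(BJ)/def2-SVP in the gas phase that comes to 30.9 kcal/mol and a barrier in free energy (low modes after Grimme, 1 M) above the complex of the two partners at ωB97M-V/def2-TZVP//B3LYP-D3(BJ)/def2-SVP in the gas phase that comes to 30.9 kcal/mol.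

Where does the step lead? The path ends with a reaction energy in electronic energy between the minima at the two ends of the path at ωB97M-V/def2-TZVP//B3LYP-D3(BJ)/def2-SVP in the gas phase that comes to -50.5 kcal/mol. The same ends give a reaction energy in electronic energy between the minima at the two ends of the path at B3LYP-D3(BJ)/def2-SVP in the gas phase that comes to -57.6 kcal/mol. The separate molecules show a reaction energy in electronic energy between the separate, relaxed molecules of the two sides at ωB97M-V/def2-TZVP//B3LYP-D3(BJ)/def2-SVP in the gas phase that comes to -55.6 kcal/mol. The blind forecast of -33.0 kcal/mol for the reaction energy in electronic energy between the separate, relaxed molecules of the two sides at ωB97M-V/def2-TZVP//B3LYP-D3(BJ)/def2-SVP in the gas phase came out 22.6 kcal/mol too high.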